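I start at the reactant end, where every bond is still as drawn. The step as drawn is `CC(=O)OC[N+:1]([BH3-:8])=[CH2:5]>>CC(=O)OC[N:1]([BH2:8])[CH3:5]`. As drawn, from left to right, this step is a hydride shift from boron to carbon in the Lewis adduct of a borane and an imine. The step starts from the Lewis adduct of the borane and the imine, and the B-N bond stays; the saddle point and the path are computed here for that adduct alone, in the gas phase.

Now I read the left side atom by atom. N1 carries a formal positive charge and B8 a formal negative charge. N1 has three neighbours: B8, C5 and a methylene carbon. That methylene carbon leads through an oxygen to the ester group. C5 is a methylene end, joined to N1 by a double bond. B8 bears three hydrogens, and one of them is named H8.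

I turn to the right side. The former H8 is now bonded to C5, so C5 has become a methyl group on N1. B8 keeps two hydrogens and its bond to N1. The formal charges are gone: N1 and B8 are both drawn neutral. The ester group is drawn alike on both sides, and so is the methylene carbon that carries it.

I count the changes. H8-C5 forms. B8-H8 breaks. C5-N1 drops to a single bond. That makes one bond that forms and one that breaks, with a single hydrogen moving between them.

The structures are settled. Numbers come next, so I fix my terms. Unless something else is named, an energy here is an electronic energy at B3LYP-D3(BJ)/def2-SVP in the gas phase and a barrier is counted from the minimum at the reactant end of the path. By bond order is meant the Wiberg bond order in the IAO basis, by charge the IAO charge.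

Where does the transition state lie? The transition state comes at 11% of the stretch of the path in which the bonds change. Early or late is judged here by the bond orders: on average the two forming and breaking bonds have come 10% of their way at the transition state (early under 40%, late over 60%), which makes it early; the place on the way, in per cent of the stretch, is a second measure.

How high is the barrier? The calculation gives a 27.6 kcal/mol barrier at B3LYP-D3(BJ)/def2-SVP in the gas phase, in electronic energy, above the minimum at the reactant end of the path. Beside it stands a 26.1 kcal/mol barrier at ωB97M-V/def2-TZVP//B3LYP-D3(BJ)/def2-SVP in the gas phase, in electronic energy, above the minimum at the reactant end of the path.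

Now I follow the path. The atom to watch is H8, with its bonds to B8 and C5. The point at 24% of the stretch of the path in which the bonds change has an electronic energy at B3LYP-D3(BJ)/def2-SVP in the gas phase of 26.7 kcal/mol above the minimum at the reactant end of the path, with 1.90 Å for H8-C5 (bond order 0.13), 1.27 Å for B8-H8 (0.76).

I stay with H8-C5 and B8-H8. The point at 98% of that stretch has an energy of -1.2 kcal/mol, with 1.12 Å for H8-C5 (bond order 0.89), 2.02 Å for B8-H8 (0.04).

The point at 98% of that stretch is not the path's end: its energy stands 31.7 kcal/mol above the minimum at the product end of the path. The step has a -32.9 kcal/mol reaction energy at B3LYP-D3(BJ)/def2-SVP in the gas phase, in electronic energy, between the minima at the two ends of the path.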